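`C/[N+:9]([CH2-:4])=[CH:2]\c1ccc(F)cc1.OC[C:8]#[CH:1]`

One position varies in this series: the group on C8 of the alkyne, where hydroxymethyl, chloro, methylthio and bromo are tried. What has to be known to start with is the reaction itself, and one member drawn in full shows it: `C/[N+:9]([CH2-:4])=[CH:2]\c1ccc(F)cc1.OC[C:8]#[CH:1]>>C[N:9]1[CH2:4][C:8](CO)=[CH:1][C@H:2]1c1ccc(F)cc1`. The other reactant is the same in all four, `[CH2-:4]/[N+:9](C)=[CH:2]/c1ccc(F)cc1`. It has a formal positive charge on N9, a formal negative charge on C4, and a double bond between N9 and C2. N9 carries a methyl group, and C2 carries a fluorine-bearing benzene ring.

What must change? Two bonds form, C2-C1 and C4-C8, and the reacting atoms N9, C2, C1, C8 and C4 make up a ring of five atoms at the transition state. The product of this member is `C[N:9]1[CH2:4][C:8](CO)=[CH:1][C@H:2]1c1ccc(F)cc1`. C2-N9 drops to a single bond there, and C1-C8, triple in the alkyne, is drawn double. The same two bonds form in every member, between atoms with the same labels.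

Then what differs, and where does it sit? The four alkynes are `[CH:1]#[C:8]CO`, `[CH:1]#[C:8]Cl`, `[CH:1]#[C:8]SC` and `[CH:1]#[C:8]Br`. In each, the group stands directly on C8, and C8 is the alkyne carbon that takes up C4. C1, the other alkyne carbon, carries a hydrogen in all four and takes up C2. The variation therefore stands on a reacting atom itself, in every member. The fluorine-bearing ring, the methyl group on N9 and the hydrogen on C1 are drawn alike throughout.

Sorting the members by the atom bonded to C8 gives three groups. Chlorine in the chloro member and bromine in the bromo member make one group, the two halogens. Sulfur in the methylthio member, with a methyl group on the sulfur, stands alone. Carbon in the hydroxymethyl member, with an oxygen on that carbon, stands alone as well. Three members thus have a heteroatom on C8, and one has a carbon there.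

Three questions are open. How high is the barrier in each member? How far have the new bonds come at the transition state? Which other quantity changes from member to member along with the barrier? Numbers have to answer these, and numbers need a convention: energies are given in electronic energy at ωB97M-V/def2-TZVP//B3LYP-D3(BJ)/def2-SVP in the gas phase and a barrier is counted from the separated molecules, unless something else is named.

Two members at a time is the careful way to look, and the calculation sets the hydroxymethyl and chloro members side by side: the barrier in electronic energy above the separated molecules at ωB97M-V/def2-TZVP//B3LYP-D3(BJ)/def2-SVP in the gas phase for the hydroxymethyl member, -3.1 kcal/mol, is lower than that for the chloro member, -1.6 kcal/mol. The other two get the same test: the barrier in electronic energy above the separated molecules at ωB97M-V/def2-TZVP//B3LYP-D3(BJ)/def2-SVP in the gas phase for the methylthio member, -4.9 kcal/mol, is lower than that for the bromo member, -2.2 kcal/mol. Over all four, the calculation finds a range of 3.3 kcal/mol between the lowest and the highest value of the barrier in electronic energy above the separated molecules at ωB97M-V/def2-TZVP//B3LYP-D3(BJ)/def2-SVP in the gas phase in the series.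

How far have the new bonds come at that point? A definition has to stand in place for that question: bond orders are Wiberg bond orders in the IAO basis, at B3LYP-D3(BJ)/def2-SVP. The transition state is early in all four members. Do the two new bonds keep pace inside each member? C4-C8 and C2-C1 are about equally far along at the transition state of the chloro member, and at the transition state of the bromo member, C4-C8 and C2-C1 are about equally far along. C4-C8 and C2-C1 are about equally far along at the transition state of the hydroxymethyl member. For the methylthio member the two percentages stand here on their own: C2-C1 stands at 17% of its change in bond order at the transition state of the methylthio member, and C4-C8 stands at 15% of its change in bond order.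

Now the two ends of the reaction, each side relaxed and apart. In rising order of the reaction energy in electronic energy between the separate, relaxed molecules of the two sides at ωB97M-V/def2-TZVP//B3LYP-D3(BJ)/def2-SVP in the gas phase: the chloro member, -97.3 kcal/mol, and the bromo member, -96.7 kcal/mol, about the same; the methylthio member, -92.1 kcal/mol; the hydroxymethyl member, -91.0 kcal/mol. Does the reaction energy go along with the barrier here?

Among the four members, in three of the four pairs that differ in both, the lower barrier in electronic energy above the separated molecules at ωB97M-V/def2-TZVP//B3LYP-D3(BJ)/def2-SVP in the gas phase goes with the higher reaction energy between the separate, relaxed molecules of the two sides, in the other one with the lower.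

The next quantity is a distance at the transition state, taken one new bond at a time. C4-C8 ends on the very carbon that bears the varied group: in rising order of the length of C4-C8 at the transition state: the hydroxymethyl member, 2.49 Å, and the chloro member, 2.51 Å, about the same; the bromo member, 2.56 Å, and the methylthio member, 2.56 Å, about the same. C2-C1 ends on C1, the neighbour of that carbon: in rising order of the length of C2-C1 at the transition state: the methylthio member, 2.46 Å, and the hydroxymethyl member, 2.48 Å, about the same; the chloro member, 2.62 Å, and the bromo member, 2.64 Å, about the same. Does the C2-C1 distance at the transition state go along with the barrier?

Among the four members, in every pair that differs in both, the lower barrier in electronic energy above the separated molecules at ωB97M-V/def2-TZVP//B3LYP-D3(BJ)/def2-SVP in the gas phase goes with the shorter C2-C1 distance at the transition state; in one further pair the barrier differs though that distance does not.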